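What sits on the reacting atoms of `CC(N)(O[CH2:1]C)[C:7](O)=[O:4]>>CC1(N)O[CH:1](C)[C:7]1(O)[OH:4]`? C1 is the methylene carbon of an ethoxy group: it bears a methyl group, the ether oxygen, H1 and one further hydrogen. C7 is the carbon of a carboxylic acid group, with the doubly bound O4 and a hydroxyl group on it. By its class are meant the steps of two public data sets, computed anew, that share its pattern of bonds formed, broken and changed in order between the same elements.

What links the two carbons in the reactant? C7 and the ether oxygen both stand on one quaternary carbon, which also bears a methyl group and an amino group. Between C1 and C7 there lie that oxygen and that carbon, and no bond joins the two. The reactant is a single open-chain molecule with no formal charge, and the step has one species on each side.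

Which bonds change? C1-C7 forms, joining the methylene carbon to the acid carbon. O4-H1 forms as well. C1-H1 breaks, so H1 passes from carbon to oxygen within the molecule. C7-O4 drops to a single bond. At the saddle point the reacting atoms C1, C7, O4 and H1 form a ring of four atoms.

What is new in the product? The new carbon-carbon bond closes a four-membered ring, which makes `C[CH:1]1OC(C)(N)[C:7]1(O)[OH:4]` an oxetane. C7 now bears two hydroxyl groups, and C1 bears its methyl group and one hydrogen.

What stays as drawn? The methyl and amino groups on the quaternary carbon take no part in any bond change, and the bonds of the ether oxygen stay in place.

The geometries come from B3LYP-D3(BJ)/def2-SVP; the barriers, electronic energies in the gas phase, count from the minimum at the reactant end of the path. At M06-2X/def2-TZVP this step's barrier is 88.5 kcal/mol, at ωB97M-V/def2-TZVP 87.4 kcal/mol: a move by -1.1 kcal/mol. Among the 95 steps of its class computed alike the median move is -0.4 kcal/mol; between -1.8 kcal/mol and +0.6 kcal/mol lie eight of ten: this step lies inside that span. A small median move, -0.4 kcal/mol: what counts on a next step of this class computed alike is the allowance, 1.4 kcal/mol around the barrier at M06-2X/def2-TZVP with the median added: it held in eight of ten or more of these steps. On this step itself 88.5 kcal/mol with the median added gives 88.1 kcal/mol, 0.7 kcal/mol from the 87.4 kcal/mol at ωB97M-V/def2-TZVP: within that allowance; without the median added the miss is 1.1 kcal/mol; this step is itself among the 95 steps counted.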